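Take the step `FC(F)[CH2:3][C:7][Cl:2]>>FC(F)/[CH:3]=[CH:7]/[Cl:2]` and name its bonds: H3-C7 has to form and H3-C3 has to break. What does that do to the atoms around them? Read the left side. C7 has two neighbours, C3 and Cl2. C3 carries H3, a second hydrogen and the difluoromethyl group, and a single bond joins it to C7. Now read the right side. The former H3 is bonded to C7, which has three neighbours, and C3-C7 rises to a double bond. The step drawn here, read from left to right, is a 1,2-shift of hydrogen in a singlet carbene.

So what is open here? Two questions. How high is the saddle point between these two ends? And when somebody quotes "the barrier" of this step, does that one saddle point carry a single number, or several? Let us fix how we count. Unless something else is named, an energy here is an electronic energy at ωB97M-V/def2-TZVP on geometries from B3LYP-D3(BJ)/def2-SVP in the gas phase, and a barrier is counted from the reactant at its lowest located minimum. With that settled, how high is it? Your answer from the calculation is a 13.3 kcal/mol barrier in electronic energy above the reactant at its lowest located minimum at ωB97M-V/def2-TZVP//B3LYP-D3(BJ)/def2-SVP in the gas phase.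

Now hold the geometries fixed and change only the level. What becomes of the number? The barrier in electronic energy above the reactant at its lowest located minimum in the gas phase, always with the saddle point and the minima on both sides as optimised at B3LYP-D3(BJ)/def2-SVP, comes to 13.7 kcal/mol at B3LYP-D3(BJ)/def2-SVP, 13.9 kcal/mol at M06-2X/6-31G(d), 13.3 kcal/mol at ωB97X-D/def2-SVP, 13.5 kcal/mol at ωB97X-D/def2-TZVP and 13.3 kcal/mol at ωB97M-V/def2-TZVP. Take the shifts one at a time, each against the level that supplied the geometries. Going from B3LYP-D3(BJ)/def2-SVP to M06-2X/6-31G(d)//B3LYP-D3(BJ)/def2-SVP, in electronic energy in the gas phase, moves the barrier, counted from the reactant at its lowest located minimum, by 0.2 kcal/mol, which counts as about the same. Next, going from B3LYP-D3(BJ)/def2-SVP to ωB97X-D/def2-SVP//B3LYP-D3(BJ)/def2-SVP, in electronic energy in the gas phase, moves the barrier, counted from the reactant at its lowest located minimum, by 0.4 kcal/mol, which counts as about the same. And for the third, going from B3LYP-D3(BJ)/def2-SVP to ωB97X-D/def2-TZVP//B3LYP-D3(BJ)/def2-SVP, in electronic energy in the gas phase, moves the barrier, counted from the reactant at its lowest located minimum, by 0.2 kcal/mol, which counts as about the same.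

That covers the climb. Where does the step lead? The calculation finds a reaction energy of -59.5 kcal/mol in electronic energy between the minima at the two ends of the path at B3LYP-D3(BJ)/def2-SVP in the gas phase. The step ends with a reaction energy of -56.7 kcal/mol in electronic energy between the minima at the two ends of the path at ωB97M-V/def2-TZVP//B3LYP-D3(BJ)/def2-SVP in the gas phase.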